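`[CH2:6]=[CH:7][CH:5]=[CH2:2].CC[C:4]#[C:9]C(=O)C(F)(F)F`

Ring first: six atoms, C6, C7, C5, C2, C9 and C4, in `[CH2:6]=[CH:7][CH:5]=[CH2:2].CC[C:4]#[C:9]C(=O)C(F)(F)F>>CC[C:4]1=[C:9](C(=O)C(F)(F)F)[CH2:2][CH:5]=[CH:7][CH2:6]1`. C6 and C2 are the two methylene ends of the four-carbon chain. C4 and C9 are the alkyne carbons; C4 carries the ethyl group and C9 the trifluoromethyl ketone group. Reading the drawing around the ring, C6-C4 and C2-C9 are the two new bonds. C7-C5 rises to a double bond, while C6-C7 and C5-C2 drop to a single bond. C4-C9 is drawn triple on the left and double on the right. The step drawn here, read from left to right, is a Diels-Alder reaction with an alkyne as the dienophile. Turning an acyl group about its bond to the alkyne carbon can give more than one saddle point, and only one of them is given here, so its barrier is not shown to be the lowest; a check of eight reactions of amide, aldehyde, trifluoromethyl ketone and diester alkynes (b3lyp-d3bj with def2-svp, up to five starts each) found two to four, the two lowest about the same in height on six, close on two.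

Now the question for these notes: how high is the climb to this saddle point? In which kind of energy, and counted from which zero? Note to self: one saddle point has several correct numbers for its barrier, and the label on each number is part of the number.

Convention for what follows: the level is ωB97M-V/def2-TZVP//B3LYP-D3(BJ)/def2-SVP in the gas phase, the energies are given in electronic energy and a barrier is counted from the separated molecules, unless something else is named. The bare starting value for this step is a barrier of 17.9 kcal/mol above the separated molecules, in electronic energy at ωB97M-V/def2-TZVP//B3LYP-D3(BJ)/def2-SVP in the gas phase. Vibrations come in next, and the step now has a barrier of 19.6 kcal/mol above the separated molecules, in electronic energy with zero-point energy at ωB97M-V/def2-TZVP//B3LYP-D3(BJ)/def2-SVP in the gas phase.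

The next rung is the heat taken up at constant pressure on the way to the saddle point. For this step the calculation arrives at a barrier of 18.7 kcal/mol above the separated molecules, in enthalpy at ωB97M-V/def2-TZVP//B3LYP-D3(BJ)/def2-SVP in the gas phase.

Free energy is the next rung, where the same saddle point carries a barrier of 32.9 kcal/mol above the separated molecules, in free energy (harmonic, 1 atm) at ωB97M-V/def2-TZVP//B3LYP-D3(BJ)/def2-SVP in the gas phase. A different treatment of the low modes gives a barrier of 33.1 kcal/mol above the separated molecules, in free energy (low modes after Grimme, 1 atm) at ωB97M-V/def2-TZVP//B3LYP-D3(BJ)/def2-SVP in the gas phase. Then the standard state, with harmonic modes once more: here the step has a barrier of 31.0 kcal/mol above the separated molecules, in free energy (harmonic, 1 M) at ωB97M-V/def2-TZVP//B3LYP-D3(BJ)/def2-SVP in the gas phase. With both changes in place, the step comes to a barrier of 31.2 kcal/mol above the separated molecules, in free energy (low modes after Grimme, 1 M) at ωB97M-V/def2-TZVP//B3LYP-D3(BJ)/def2-SVP in the gas phase.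

Every barrier so far starts from the separated molecules. What happens with the other possible zero? The two partners also form a complex, which is the minimum at the reactant end of the path. Counted from it, the step has a barrier of 19.9 kcal/mol above the complex of the two partners, in electronic energy at ωB97M-V/def2-TZVP//B3LYP-D3(BJ)/def2-SVP in the gas phase. The matching free-energy entry from this zero is a barrier of 22.6 kcal/mol above the complex of the two partners, in free energy (low modes after Grimme, 1 M) at ωB97M-V/def2-TZVP//B3LYP-D3(BJ)/def2-SVP in the gas phase. Counted from the complex of the two partners the barrier in electronic energy at B3LYP-D3(BJ)/def2-SVP in the gas phase is 3.8 kcal/mol higher than counted from the separated molecules. The depth of the complex is no sharp number here: in a double-zeta basis close partners borrow each other's basis functions, and that lowers both the complex and the transition state by a few kcal/mol against the separated molecules.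

Last, where the step leads. The path has a reaction energy of -61.7 kcal/mol between the minima at the two ends of the path, in electronic energy at B3LYP-D3(BJ)/def2-SVP in the gas phase. The step ends with a reaction energy of -61.0 kcal/mol between the minima at the two ends of the path, in electronic energy at ωB97M-V/def2-TZVP//B3LYP-D3(BJ)/def2-SVP in the gas phase.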